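`C[N-:9][N+:3](=[C:4](C)C)[CH3:7]`

Look at the bond to be made, C7-N9, and the bond to be broken, C7-N3, in this reaction: `C[N-:9][N+:3](=[C:4](C)C)[CH3:7]>>C[N:9]([N:3]=[C:4](C)C)[CH3:7]`. The steps classed with this one are steps that start from one molecule, taken from two public data sets and computed anew; they share one pattern of bonds with it: a carbon-nitrogen bond forms and a carbon-nitrogen bond breaks. The class takes in which changing bonds share an atom and leaves out all else in a structure; in size the members go up to 9 non-hydrogen atoms.

What are you looking at on the left? You have one overall neutral molecule with two formal charges in it, sitting on two nitrogen atoms joined by a single bond. N9 carries the negative charge and one methyl group. N3 carries the positive charge and is bonded to three atoms: N9, the methyl carbon C7 and, through a double bond, C4. And C4? It bears two methyl groups, and N3 is its one nitrogen partner.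

Which carbon changes its nitrogen? You want C7, a methyl carbon with three hydrogens, bonded to N3 on the left and to N9 on the right. In the same step C7-N3 breaks and C7-N9 forms, so one bond is lost and one is new, and C7 stays a methyl carbon on both sides.

What stands on the right? You have a hydrazone that carries no formal charge. N9 now bears two methyl groups, C7 being the new one, and N3 has two partners, N9 and C4, the latter through the double bond.

One level throughout, B3LYP-D3(BJ)/def2-SVP, geometries and harmonic frequencies included; 298.15 K, an ideal gas at 1 atm; in this class one molecule passes through the saddle point; each barrier is taken from the minimum at the reactant end of the path. Zero-point energy, thermal enthalpy and entropy all change on the way up; the first two changes, and minus the temperature times the third, make the electronic barrier a free energy of activation. This step has an electronic barrier of 60.8 kcal/mol; in free energy it stands at 58.5 kcal/mol: a correction of -2.3 kcal/mol. 49 steps of the class are counted: their median correction is -1.8 kcal/mol, and four of five run from -3.2 kcal/mol to -1.0 kcal/mol; this step's correction lies inside that range. With only the electronic barrier of a further step in hand: take off 1.8 kcal/mol, keep 1.4 kcal/mol as margin; at least four of five counted steps lay inside. Here: 60.8 kcal/mol less 1.8 kcal/mol leaves 59.0 kcal/mol, against 58.5 kcal/mol computed: 0.5 kcal/mol apart, inside the margin.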